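In `CS[C:5](=[S:1])[O:3][C@@:8]1(C(C)=O)CCCC[CH2:6]1>>CS[C:5]([SH:1])=[O:3].CC(=O)[C:8]1=[CH:6]CCCC1`, the bond to be made is H6-S1, and the bonds to be broken are H6-C6 and C8-O3. The step drawn here, read from left to right, is a Chugaev elimination. The reactant `CS[C:5](=[S:1])[O:3][C:8]1(C(C)=O)CCCC[CH2:6]1` is a cyclohexane ring in which C8 carries an acetyl group and the oxygen O3, and no hydrogen. O3 links C8 to C5, the carbon of the dithiocarbonate group; C5 has a double bond to the thione sulfur S1 and a single bond to the sulfur of a methylsulfanyl group. C6, a ring neighbour of C8, is a methylene carbon, and H6 is one of its two hydrogens. H6 passes from C6 to S1, and O3 leaves C8. At the transition state, S1, C5, O3, C8, C6 and H6 form a ring of six atoms. C6-C8 rises to a double bond. The product `CC(=O)[C:8]1=[CH:6]CCCC1` is a cyclohexene with the acetyl group on the alkene carbon C8 and one hydrogen on C6. O3-C5 rises to a double bond, and C5-S1 drops to a single bond. In the other product, `CS[C:5](=[O:3])[SH:1]`, C5 bears the carbonyl oxygen O3, the methylsulfanyl group and the thiol sulfur S1, which holds the former H6. Each reaction energy is taken between the separate, relaxed molecules of the two sides; the comparison is of electronic energies in the gas phase; only the level of the energy changes: the geometries are those of B3LYP-D3(BJ)/def2-SVP. The reaction energy of this step is 2.6 kcal/mol at B3LYP-D3(BJ)/def2-SVP, -1.0 kcal/mol at ωB97M-V/def2-TZVP; the shift is -3.6 kcal/mol; the reaction energy's sign turns between the two levels. For this class (148 counted steps), the shift has its median at -2.2 kcal/mol; -3.2 kcal/mol to -0.7 kcal/mol holds eight of ten; this step, one of those counted, lies under that span. On a further step of the class, the estimate of the reaction energy at ωB97M-V/def2-TZVP is the value at B3LYP-D3(BJ)/def2-SVP less 2.2 kcal/mol, allowing 1.5 kcal/mol, that span's farthest reach from its median; what the margin covers is the shift's spread among the counted steps, not the error of either level. Applied to this step, the rule turns 2.6 kcal/mol into 0.4 kcal/mol (less 2.2 kcal/mol), where ωB97M-V/def2-TZVP gives -1.0 kcal/mol, a gap of 1.4 kcal/mol, inside the margin; since the margin is the span's longer side, a step beyond the end nearer the median can still lie inside it.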